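`C[Si](C)(C)Cc1ccc[n:9][c:4]1[N:6]=[N+:5]=[N-:2]>>C[Si](C)(C)Cc1ccc[n:9]2[c:4]1[n:6][n:5][n:2]2`

`Fc1ccc[n:9][c:4]1[N:6]=[N+:5]=[N-:2]>>Fc1ccc[n:9]2[n:2][n:5][n:6][c:4]12`

Read from left to right, both reactions drawn here are of one class: each is an azide-tetrazole ring closure.

Common to both reactants is a pyridine ring whose nitrogen, N9, is bonded to C4, with an azide chain on C4: C4 carries N6, N6 carries the central nitrogen N5, and N5 carries the terminal nitrogen N2. In the (trimethylsilyl)methyl member and the fluoro member alike, the reaction as drawn forms one new bond, N9-N2, between the ring nitrogen and the terminal nitrogen of the chain, and no bond breaks. The new bond closes a five-membered ring of N9, N2, N5, N6 and C4, with four nitrogen atoms and one carbon atom. The one group that differs stands on the ring carbon next to C4, the neighbour of C4 that is not N9. In the (trimethylsilyl)methyl member this carbon bears a methylene that links the ring to a silicon atom with three methyl groups; in the fluoro member it bears a fluorine atom. The group therefore sits next to a reacting atom, C4, on a carbon that is itself outside the bond change as drawn. Each product is a fused bicycle in which the new tetrazole ring shares C4 and N9 with the six-membered ring, and the group stays on its carbon.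

Both members' barriers are counted from the reactant at its lowest located minimum; two barriers that lie 1.0 kcal/mol or less apart count as too close to call; the geometries come from the gas phase for both media; every barrier below is an electronic energy at B3LYP-D3(BJ)/def2-SVP.

For the (trimethylsilyl)methyl member the barrier in the gas phase is 20.0 kcal/mol, for the fluoro member it is 21.1 kcal/mol: the (trimethylsilyl)methyl member has the lower one, by 1.1 kcal/mol.

In a conductor-like polarizable continuum model of acetonitrile, the (trimethylsilyl)methyl member has a barrier of 19.6 kcal/mol and the fluoro member one of 19.5 kcal/mol: 0.1 kcal/mol apart, and so too close to call.

With the change of medium the (trimethylsilyl)methyl member's barrier moves by -0.4 kcal/mol and the fluoro member's by -1.6 kcal/mol; the gap between the two, counted as the fluoro member's barrier less the (trimethylsilyl)methyl member's, changes from +1.1 kcal/mol to -0.1 kcal/mol, by 1.2 kcal/mol.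

Among 424 counted pairs that 368 reactions of the class form, barriers move by 1.0 kcal/mol in the median, gaps by 0.3 kcal/mol, each taken without its sign; in eight of ten pairs the gap moves by 0.5 kcal/mol at most; where the gap is called in the gas phase, in 82 pairs, the order holds in the conductor-like model of acetonitrile in 59, turns in none and is too close to call in 23; this pair is one of those counted.

If a further pair of this class is in question, the estimate of the gap in the conductor-like model of acetonitrile is the gap in the gas phase, to within 0.5 kcal/mol in eight cases of ten; a single barrier is another matter: its median move, 1.0 kcal/mol, is at least twice the gap's, 0.3 kcal/mol; none of these numbers says how accurate the continuum model is.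

This pair's own move of the gap, 1.2 kcal/mol, lies beyond the 0.5 kcal/mol of eight in ten; and the order that is called in the gas phase cannot be called in the conductor-like model of acetonitrile.

How often such an estimate holds was counted on some computed cases of the class; for further cases it may hold less often.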